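Start with what sits on and next to the reacting atoms, as drawn in `CS[C:8](=[S:7])[O:5][CH2:3][CH2:1]C(F)(F)C(F)(F)F>>CS[C:8]([SH:7])=[O:5].FC(F)(F)C(F)(F)[CH:1]=[CH2:3]`. C1 is a methylene carbon that carries a pentafluoroethyl group, and H1 is one of its two hydrogens. The carbon of that group joined to C1 bears two fluorines and the terminal carbon bears three, so all five fluorines sit on the group and none on a reacting atom. C3 is a second methylene carbon, joined to C1 on one side and to O5 on the other. O5 links this chain to C8. Besides O5, C8 carries S7 as a thiocarbonyl sulfur and a methylthio group.

The step drawn here, read from left to right, is a Chugaev elimination.

As a bench chemist, I read a drawing like this by tracing the hydrogen. H1 starts on C1 and ends on S7. The H1-C1 bond breaks and the new H1-S7 bond forms. At the other end of the chain, the C3-O5 bond breaks, and this parts the reactant into two molecules. That gives one bond forming and two breaking, while three more bonds change their order.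

C1-C3 rises to a double bond. The two carbons leave as the alkene `[CH2:3]=[CH:1]C(F)(F)C(F)(F)F`, with the pentafluoroethyl group still on C1 and C3 now a methylene end. O5-C8 rises to a double bond and C8-S7 drops to a single bond. The thiocarbonyl group of the reactant has become a carbonyl group, and S7 now carries the former H1. That fragment is the second product, `CS[C:8](=[O:5])[SH:7]`, in which C8 still bears the methylthio group. The methylthio sulfur takes part in none of these changes, and neither do the five fluorines. Every atom of `CSC(=S)OCCC(F)(F)C(F)(F)F` turns up in one of the two products, so the drawing balances.

At the saddle point the reacting atoms form a ring of six atoms: C1, C3, O5, C8, S7 and H1.

Counted from the minimum at the reactant end of the path, the energies are electronic, at B3LYP-D3(BJ)/def2-SVP in the gas phase; how far a bond has come is measured by the share made of its change in Wiberg bond order from end to end of the path. This step's barrier is 40.1 kcal/mol and its reaction energy +12.1 kcal/mol. The saddle point in numbers: H1-S7 1.70 Å (bond order 0.42), H1-C1 1.31 Å (bond order 0.49) and C3-O5 1.99 Å (bond order 0.37). The 110 steps of its class, computed alike, have a median of 46% for how far the three forming and breaking bonds have come at the saddle point, and eight of ten lie between 41% and 50%; here it is 50% on the mean: this step lies at the upper edge of that span, within a point of its end. These steps split at their median reaction energy, +5.0 kcal/mol: the less uphill half has its saddle points at a median of 44%, the other half at 47%: in this class the bonds have come less far at the saddle points of the less uphill steps; this step is of the more uphill half. Its class beside two others computed alike, in the order of their median reaction energies; each gives that median and the median of how far the bonds have come at the saddle points: a Diels-Alder reaction with an alkyne as the dienophile, 78 steps: -54.9 kcal/mol, 29%; a concerted [3,3] rearrangement of an O-allylic thiono compound to the S-allylic thiolo compound, 38 steps: -10.3 kcal/mol, 43%; this step's class, 110 steps: +5.0 kcal/mol, 46%. On a next step of this step's class allow for 5 points to either side of the class's median: eight of ten or more of its steps lie within that; less far the less uphill that next step is.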